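Two bonds to track in `CCC/[C:2](=[CH:9]/[CH-:4][N+:3](C)=[CH2:6])[CH3:5]>>CCC[C:2](/[CH:9]=[CH:4]\[N:3](C)[CH3:6])=[CH2:5]`: H5-C6 forms and H5-C5 breaks.

The step drawn here, read from left to right, is a [1,6] shift of hydrogen from a methyl group, cis to the dipole on the far carbon of the vinyl group, to the methylene end of a vinyl azomethine ylide, giving an N-methyl-1-aminodiene.

Reading the drawing: C5 is the methyl carbon on C2, and C6 is the methylene carbon on N3. The chain joining them runs C5, C2, C9, C4, N3, C6, and H5 has to get from one end of it to the other. The reactant carries a formal plus on N3 and a formal minus on C4; the product carries neither charge. The drawn bonds along the chain change as well: C5-C2 rises to a double bond, C9-C4 rises to a double bond, C2-C9 drops to a single bond, N3-C6 drops to a single bond. C6 ends as a second methyl group on N3, C5 as a methylene end on C2.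

Things to pin down for later. How high is the saddle point between these two structures? How far does that number move when the level changes on the same geometries? How far when a continuum solvent comes in? And where does the product's energy land relative to the reactant's?

Unless the sentence names something else, read every energy as electronic energy at ωB97M-V/def2-TZVP on geometries from B3LYP-D3(BJ)/def2-SVP in the gas phase and every barrier as measured from the reactant at its lowest located minimum.

For the hydrogen going from C5 to C6, the calculation finds a 9.2 kcal/mol barrier at ωB97M-V/def2-TZVP//B3LYP-D3(BJ)/def2-SVP in the gas phase, in electronic energy, above the reactant at its lowest located minimum.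

Now the same geometries at other levels, side by side. On the geometries optimised at B3LYP-D3(BJ)/def2-SVP, the saddle point's and those of the minima on both sides, the barrier in electronic energy above the reactant at its lowest located minimum in the gas phase comes to 7.0 kcal/mol at B3LYP-D3(BJ)/def2-SVP, 6.9 kcal/mol at B3LYP-D3(BJ)/6-31G(d), 7.3 kcal/mol at M06-2X/6-31G(d), 5.2 kcal/mol at PBE0-D3(BJ)/def2-SVP and 9.2 kcal/mol at ωB97M-V/def2-TZVP.

Next, each of the others against the level the geometries came from. From B3LYP-D3(BJ)/def2-SVP to B3LYP-D3(BJ)/6-31G(d)//B3LYP-D3(BJ)/def2-SVP the barrier, counted from the reactant at its lowest located minimum, moves by 0.1 kcal/mol: the two values count as about the same; both barriers are in electronic energy in the gas phase. For the second comparison, from B3LYP-D3(BJ)/def2-SVP to M06-2X/6-31G(d)//B3LYP-D3(BJ)/def2-SVP the barrier, counted from the reactant at its lowest located minimum, moves by 0.3 kcal/mol: the two values count as about the same; both barriers are in electronic energy in the gas phase. And for the third, from B3LYP-D3(BJ)/def2-SVP to PBE0-D3(BJ)/def2-SVP//B3LYP-D3(BJ)/def2-SVP the barrier, counted from the reactant at its lowest located minimum, falls by 1.8 kcal/mol; both barriers are in electronic energy in the gas phase.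

Solvent last, two continuum models for each of two solvents. At B3LYP-D3(BJ)/def2-SVP, in electronic energy, a conductor-like polarizable continuum model of acetonitrile in place of the gas phase moves the barrier, counted from the reactant at its lowest located minimum, by 0.7 kcal/mol: the two values count as about the same. Next, at B3LYP-D3(BJ)/def2-SVP, in electronic energy, the SMD (solvation model based on density) continuum model of acetonitrile in place of the gas phase moves the barrier, counted from the reactant at its lowest located minimum, by 0.6 kcal/mol: the two values count as about the same.

Now the second solvent. At B3LYP-D3(BJ)/def2-SVP, in electronic energy, a conductor-like polarizable continuum model of toluene in place of the gas phase moves the barrier, counted from the reactant at its lowest located minimum, by 0.4 kcal/mol: the two values count as about the same. Next, at B3LYP-D3(BJ)/def2-SVP, in electronic energy, the SMD (solvation model based on density) continuum model of toluene in place of the gas phase moves the barrier, counted from the reactant at its lowest located minimum, by 0.1 kcal/mol: the two values count as about the same.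

Last, where the step leads. The step has a -22.3 kcal/mol reaction energy at B3LYP-D3(BJ)/def2-SVP in the gas phase, in electronic energy, between the minima at the two ends of the path. The step shows a -25.9 kcal/mol reaction energy at ωB97M-V/def2-TZVP//B3LYP-D3(BJ)/def2-SVP in the gas phase, in electronic energy, between the minima at the two ends of the path.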